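Both reactants are four-membered rings holding one oxygen atom and a carbon-carbon double bond: `C[C:4]1(C)[O:9][CH:8]=[C:6]1C=O` for the formyl member and `C[C:4]1(C)[O:9][CH:8]=[C:6]1F` for the fluoro member. Two methyl groups stand on C4, and a hydrogen stands on C8. The members differ in the group on C6, a formyl group in one and a fluorine atom in the other. The ring opens as drawn for the formyl member: `C[C:4]1(C)[O:9][CH:8]=[C:6]1C=O>>C[C:4](C)=[C:6](C=O)[CH:8]=[O:9]`. O9-C4 breaks, C6-C4 rises to a double bond, O9-C8 rises to a double bond, and C8-C6 drops to a single bond. The formyl product `C[C:4](C)=[C:6](C=O)[CH:8]=[O:9]` carries two formyl groups on C6, while the fluoro product `C[C:4](C)=[C:6](F)[CH:8]=[O:9]` carries one formyl group and the fluorine atom there. C6 keeps all its neighbours in this step, and it is bonded to C4, one end of the breaking bond.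

What does the change from fluoro to formyl do to the barrier, and what differs at the transition state? For the comparison, energies are given in electronic energy at ωB97M-V/def2-TZVP//B3LYP-D3(BJ)/def2-SVP in the gas phase, unless something else is named, and a barrier is counted from the reactant at its lowest located minimum. In the calculation, going from the fluoro member to the formyl member lowers the barrier in electronic energy above the reactant at its lowest located minimum at ωB97M-V/def2-TZVP//B3LYP-D3(BJ)/def2-SVP in the gas phase by 7.0 kcal/mol, from 29.6 kcal/mol to 22.6 kcal/mol. Beside that stands a second pair of barriers: the barrier in electronic energy above the reactant at its lowest located minimum at B3LYP-D3(BJ)/def2-SVP in the gas phase for the fluoro member, 25.7 kcal/mol, is higher than that for the formyl member, 18.9 kcal/mol.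

Now to the two saddle points, where bond orders are Wiberg bond orders in the IAO basis and charges are IAO charges, at B3LYP-D3(BJ)/def2-SVP. Where on the path does each one stand? The transition state of the fluoro member is central, and the transition state of the formyl member is late. Where does each step end? The reaction energy in electronic energy between the separate, relaxed molecules of the two sides at ωB97M-V/def2-TZVP//B3LYP-D3(BJ)/def2-SVP in the gas phase for the fluoro member, -27.4 kcal/mol, is lower than that for the formyl member, -14.6 kcal/mol.

Beside the carbon that bears the varied group is C4, one end of O9-C4. What charge does it carry at the transition state? The charge on C4 at the transition state of the formyl member, 0.32 e, is more positive than that at the transition state of the fluoro member, 0.23 e. At the other end of the breaking bond, the charge on O9 at the transition state of the fluoro member, -0.45 e, and that at the transition state of the formyl member, -0.45 e, are about the same.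

Does the barrier go along with the charge on C4 in this pair? In this pair the lower barrier in electronic energy above the reactant at its lowest located minimum at ωB97M-V/def2-TZVP//B3LYP-D3(BJ)/def2-SVP in the gas phase goes with the more positive charge on C4 at the transition state.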